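What can be read off the drawing alone comes first. The reactant is `[H]/N=[C:9](\C)[CH2:3]/[CH:2]=[NH+:5]\[CH2-:8]`. C9 is an imine carbon: it carries a methyl group, is doubly bonded to a nitrogen that bears one hydrogen, and is joined to the methylene C3. C3 is joined in turn to C2, a carbon with one hydrogen that is drawn with a double bond to N5. N5 carries a hydrogen and a formal positive charge. Its other neighbour is C8, a terminal methylene drawn with a formal negative charge. The chain runs C9, C3, C2, N5, C8.

The product is `[H]/N=[C:9](\C)[CH2:8][NH:5][CH:2]=[CH2:3]`. Here C9 keeps its methyl group and its imine nitrogen, but its carbon neighbour is now C8. The bond C8-C9 forms. The bond C9-C3 breaks. C3 ends as the terminal methylene of a vinyl group on N5, C2-C3 rises to a double bond, and C2-N5 drops to a single bond. The formal charges on N5 and C8 are gone. In short, the imine carbon moves from one end of the chain C3, C2, N5, C8 to the other.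

The drawing leaves several things open. Where on the path does the transition state lie? How high is it? Do the two bonds at C9 change at once, or one after the other? Is there a resting place in between?

Ahead of any number, the conventions have to be fixed: by bond order is meant the Wiberg bond order in the IAO basis, by charge the IAO charge, and what follows is electronic energy at B3LYP-D3(BJ)/def2-SVP in the gas phase wherever nothing else is named, with each barrier counted from the minimum at the reactant end of the path.

A sceptic starts with C9, which has C8 on one side and C3 on the other. How long is each of these two contacts at the point now to be looked at, and what bond order does each carry? In the calculation, 37% into the stretch of the path in which the bonds change, the electronic energy at B3LYP-D3(BJ)/def2-SVP in the gas phase stands at 24.5 kcal/mol above the minimum at the reactant end of the path; C8-C9 is 1.91 Å long (bond order 0.54), C9-C3 is 1.63 Å long (0.83).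

Where does the transition state lie? According to the computed path, the transition state comes at 37% of the stretch of the path in which the bonds change. How high is the climb? The optimised structures yield a barrier in electronic energy above the minimum at the reactant end of the path at B3LYP-D3(BJ)/def2-SVP in the gas phase that comes to 24.5 kcal/mol. A sceptic asks for a second energy on the same geometry, and it comes out as a barrier in electronic energy above the minimum at the reactant end of the path at ωB97M-V/def2-TZVP//B3LYP-D3(BJ)/def2-SVP in the gas phase that comes to 23.6 kcal/mol.

Next the question of a resting place. As computed, the path runs in one stage.

Then the product end, where the same two contacts at C9 are to be looked at again, along with the energy. There, 98% into the stretch of the path in which the bonds change, the electronic energy at B3LYP-D3(BJ)/def2-SVP in the gas phase stands at 6.2 kcal/mol below the minimum at the reactant end of the path; C8-C9 is 1.56 Å long (bond order 0.95), C9-C3 is 2.34 Å long (0.09).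

What remains is the sequence of the two bonds that change at the imine carbon. As for that sequence, along the path C8-C9 changes before C9-C3.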